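Start with the bonds to be made and broken, read by their atom labels from the drawing: `C/[CH:7]=[CH:1]/[CH-:9][N+:3]#[C:6]c1cccc(F)c1>>C[C@H:7]1[CH:1]=[CH:9][N:3]=[C:6]1c1cccc(F)c1`. As drawn, from left to right, this step is a 1,5-electrocyclisation of a C-vinyl nitrile ylide. The one new connection is C6-C7, and it closes a five-membered ring of C7, C1, C9, N3 and C6. No pair of bonded atoms comes apart outright. C1-C7 drops to a single bond. C9-C1 rises to a double bond. The nitrogen-carbon triple bond of the reactant becomes a double bond in the ring. The reactant is an open chain: a methyl group on C7, a trans double bond to C1, and then C9, which carries one hydrogen and the formal negative charge. C9 is bonded to N3, which carries the formal positive charge. At the far end of the chain, C6 bears a phenyl ring with a fluorine meta to the point of attachment. The product is a neutral ring with no formal charges. In it, C7 has four single bonds, to its methyl group, its hydrogen, C1 and C6, and it is drawn as a stereocentre with one defined configuration. One set of geometries, optimised at B3LYP-D3(BJ)/def2-SVP, serves both levels; the comparison is of electronic energies in the gas phase; by reaction energy is meant the difference between the reactant and the product, each at its lowest located minimum. From M06-2X/def2-TZVP to ωB97M-V/def2-TZVP this step's reaction energy goes from -45.1 kcal/mol to -49.0 kcal/mol: the reaction energy shifts by -3.9 kcal/mol. Among the 145 steps counted for this class, the median shift is -3.9 kcal/mol, with eight of ten between -4.3 kcal/mol and -3.1 kcal/mol; among those counted, this step lies inside that span. For a further step in this class, the estimate of the reaction energy at ωB97M-V/def2-TZVP is the value at M06-2X/def2-TZVP less 3.9 kcal/mol, allowing 0.8 kcal/mol (how far that span reaches from its median); such a margin covers the move from one level to the other and says nothing of the error left at the second. Worked on this step, -45.1 kcal/mol less 3.9 kcal/mol makes -49.0 kcal/mol: the value at ωB97M-V/def2-TZVP, to the tenth; if the 3.9 kcal/mol is left out, the gap comes to 3.9 kcal/mol.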